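The bonds to be made and broken come first, so we write the step on the board: `N#Cc1cccc([C:9]([CH:1]=[CH2:5])=[N+:7]=[N-:8])c1>>N#Cc1cccc([C:9]2=[CH:1][CH2:5][N:8]=[N:7]2)c1`. Reading the labels, we see that C5-N8 forms and no bond breaks. C1-C9 rises to a double bond, and C5-C1 and C9-N7 drop to single bonds. The aryl ring with its cyano group stays on C9. The product has a five-membered ring of three carbons and two nitrogens. The step drawn here, read from left to right, is a 1,5-electrocyclisation of a vinyldiazo compound to a 3H-pyrazole.

We have one saddle point for this step, optimised along with the minima on both sides at B3LYP-D3(BJ)/def2-SVP. Every other level we write down is a single point on those structures. So what do we want to know? How high is the barrier at the geometry's own level, what is the reaction energy there, and by how much does each number differ from one level to the next while the structures stay put?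

The level is B3LYP-D3(BJ)/def2-SVP in the gas phase and the energies are given in electronic energy, unless something else is named; a barrier is counted from the reactant at its lowest located minimum. On that footing the calculation puts the step at a barrier of 23.8 kcal/mol in electronic energy above the reactant at its lowest located minimum at B3LYP-D3(BJ)/def2-SVP in the gas phase. For the two sides we write down a reaction energy of -8.6 kcal/mol in electronic energy between the separate, relaxed molecules of the two sides at B3LYP-D3(BJ)/def2-SVP in the gas phase.

Now the other levels, first those on the geometry's basis set, then those on the second basis set. We begin with B3LYP/def2-SVP, the geometry's level with the dispersion term left out. What does the barrier come to there? Here the calculation finds a barrier of 24.1 kcal/mol in electronic energy above the reactant at its lowest located minimum at B3LYP/def2-SVP//B3LYP-D3(BJ)/def2-SVP in the gas phase. Beside it we note a reaction energy of -8.8 kcal/mol in electronic energy between the separate, relaxed molecules of the two sides at B3LYP/def2-SVP//B3LYP-D3(BJ)/def2-SVP in the gas phase. At B3LYP-D3(BJ)/def2-SVP, in electronic energy, the D3(BJ) dispersion term moves the barrier, counted from the reactant at its lowest located minimum, by 0.3 kcal/mol, which counts as about the same.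

Next on the board is ωB97X-D/def2-SVP. How high is the saddle point there? We write down a barrier of 26.0 kcal/mol in electronic energy above the reactant at its lowest located minimum at ωB97X-D/def2-SVP//B3LYP-D3(BJ)/def2-SVP in the gas phase. The two sides come to a reaction energy of -13.9 kcal/mol in electronic energy between the separate, relaxed molecules of the two sides at ωB97X-D/def2-SVP//B3LYP-D3(BJ)/def2-SVP in the gas phase. Set against B3LYP-D3(BJ)/def2-SVP, ωB97X-D/def2-SVP//B3LYP-D3(BJ)/def2-SVP raises the barrier, counted from the reactant at its lowest located minimum, by 2.1 kcal/mol, both in electronic energy in the gas phase.

And the second basis set, what does it give for this step? We take B3LYP-D3(BJ)/6-31G(d) to begin with. The computed step has a barrier of 21.8 kcal/mol in electronic energy above the reactant at its lowest located minimum at B3LYP-D3(BJ)/6-31G(d)//B3LYP-D3(BJ)/def2-SVP in the gas phase. For the two sides there is a reaction energy of -12.3 kcal/mol in electronic energy between the separate, relaxed molecules of the two sides at B3LYP-D3(BJ)/6-31G(d)//B3LYP-D3(BJ)/def2-SVP in the gas phase. Set against B3LYP-D3(BJ)/def2-SVP, B3LYP-D3(BJ)/6-31G(d)//B3LYP-D3(BJ)/def2-SVP lowers the barrier, counted from the reactant at its lowest located minimum, by 2.0 kcal/mol, both in electronic energy in the gas phase.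

That leaves the last entry, again with the dispersion term left out. On the board goes a barrier of 22.1 kcal/mol in electronic energy above the reactant at its lowest located minimum at B3LYP/6-31G(d)//B3LYP-D3(BJ)/def2-SVP in the gas phase. Under it we write a reaction energy of -12.5 kcal/mol in electronic energy between the separate, relaxed molecules of the two sides at B3LYP/6-31G(d)//B3LYP-D3(BJ)/def2-SVP in the gas phase. Set against B3LYP-D3(BJ)/def2-SVP, B3LYP/6-31G(d)//B3LYP-D3(BJ)/def2-SVP lowers the barrier, counted from the reactant at its lowest located minimum, by 1.7 kcal/mol, both in electronic energy in the gas phase.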